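In `C[C:8](C)([C:6](=O)O)[CH2:9][OH:4]` the carbon C8 carries four carbon substituents: two methyl groups, the carboxyl carbon C6 and the methylene carbon C9. C9 in turn bears the hydroxyl oxygen O4, and C6 holds a carbonyl oxygen and a hydroxyl group of its own. The products are the alkene `C[C:8](C)=[CH2:9]` and `O=[C:6](O)[OH:4]`. Reading one side against the other, O4 keeps its hydrogen and ends up on C6, so no hydrogen has to move. The bond C6-O4 forms, C8-C6 breaks, C9-O4 breaks, and C8-C9 rises to a double bond. The four reacting atoms C6, C8, C9 and O4 close a ring of four atoms at the transition state.

From the structures alone, the forecaster reasoned that a four-center exchange of this kind offers poor orbital overlap, and it thought that the stability of the two products would help the reaction energy but not the barrier. A large barrier was therefore expected. On the sequence of the two cleavages, the forecaster argued that losing C9-O4 first would leave positive character on an unassisted primary carbon. It reasoned that the two methyl groups on C8 should support a developing electron deficiency there, so C8-C6 was expected to give way before C9-O4. The forecaster thought that bond breaking and bond making would partly compensate, so the transition state should sit midway along the path. The lag between the two cleavages was expected to split the path into two stages.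

Two conventions are needed to follow the calculated path. For the energies, the level is B3LYP-D3(BJ)/def2-SVP in the gas phase and the energies are given in electronic energy, unless something else is named; a barrier is counted from the minimum at the reactant end of the path. For the bonds, bond orders are Wiberg bond orders in the IAO basis.

The place to look near the reactant end is the contact between the hydroxyl oxygen and the carboxyl carbon, set against the two bonds that must be given up: 23% into the stretch of the path in which the bonds change, the electronic energy at B3LYP-D3(BJ)/def2-SVP in the gas phase stands at 38.0 kcal/mol above the minimum at the reactant end of the path; C6-O4 is 1.84 Å long (bond order 0.27), C8-C6 is 1.59 Å long (0.86), C9-O4 is 1.57 Å long (0.88). What to look for next is the top of the profile. The climb comes out as a 70.9 kcal/mol barrier in electronic energy above the minimum at the reactant end of the path at B3LYP-D3(BJ)/def2-SVP in the gas phase. A single-point energy on the same geometries yields a 72.4 kcal/mol barrier in electronic energy above the minimum at the reactant end of the path at ωB97M-V/def2-TZVP//B3LYP-D3(BJ)/def2-SVP in the gas phase. Concerning the height, the blind forecast of 68.0 kcal/mol for the barrier in electronic energy above the minimum at the reactant end of the path at B3LYP-D3(BJ)/def2-SVP in the gas phase lies 2.9 kcal/mol under the calculated value. The summit can also be located within the bond changes: the transition state lies at 59% of the stretch of the path in which the bonds change. The blind forecast that the transition state would be central holds: judged by how far the bond changes have come, the transition state is central.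

The question of sequence concerns three bonds of the ring. For the new bond and the carbon-carbon bond the computed bond orders give a clear answer: along the path C6-O4 changes before C8-C6. As for the two cleavages, the blind forecast that C8-C6 would change before C9-O4 along the path stays open: the calculation does not settle it. With regard to the overall form of the profile, the forecast that the path would run in two stages does not hold: the path runs in one stage.

Beyond the summit the quantities to watch are the separation of the carboxyl carbon from C8 and of the oxygen from C9, where the two fragments become distinct molecules. At the product end of the stretch the ring atoms stand as follows: 98% into the stretch of the path in which the bonds change, the electronic energy at B3LYP-D3(BJ)/def2-SVP in the gas phase stands at 37.3 kcal/mol above the minimum at the reactant end of the path; C6-O4 is 1.37 Å long (bond order 0.99), C8-C6 is 2.35 Å long (0.06), C9-O4 is 2.31 Å long (0.02).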